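Exam question: which bonds change between the two sides of `CC[C:1]#[N+:3][N-:2]C.C[C:7]#[C:8]Br>>CC[c:1]1[n:3][n:2](C)[c:7](C)[c:8]1Br`, and what does the calculation give for this step?

The step drawn here, read from left to right, is a 1,3-dipolar cycloaddition of a nitrile imine to an alkyne.

Two molecules stand on the left. The nitrile imine is an open chain of three reacting atoms, C1, N3 and N2, with an ethyl group on C1, a methyl group on N2 and no group on N3. N3 carries the formal positive charge and N2 the formal negative charge, and C1-N3 is drawn as a triple bond. The alkyne has three carbon atoms and one bromine atom: its triple bond C8-C7 has a methyl group on C7 and the bromine on C8.

One molecule stands on the right, a neutral five-membered ring of two nitrogen atoms and three carbon atoms, with no formal charge on N2 or N3. Two bonds form. C1-C8 is a new bond that joins the ethyl-bearing end of the nitrile imine to the bromine-bearing carbon of the alkyne. N2-C7 is a new bond that joins the methyl-bearing nitrogen to the methyl-bearing carbon of the alkyne. Between no pair of labelled atoms is a bond gone. Drawn with localised bonds, the ring has double bonds at C1-N3 and C8-C7, where the left side has triple bonds.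

A reaction energy here is the product side's energy less the reactant side's, taken between the separate, relaxed molecules of the two sides; energies, geometries and harmonic frequencies alike come from B3LYP-D3(BJ)/def2-SVP, gas phase; throughout this class two molecules become one; 298.15 K, every species an ideal gas at 1 atm. This step has an electronic reaction energy of -115.9 kcal/mol; in free energy it stands at -97.3 kcal/mol: a correction of +18.6 kcal/mol. The entropy term alone comes to +14.7 kcal/mol: the product is one molecule where two moved and turned freely, and that motion is now vibration; the remaining +3.9 kcal/mol of the correction comes from zero-point energy and thermal enthalpy. Taking every class together, over 22,021 computed steps in which two molecules become one, none larger than 28 non-hydrogen atoms, the middle one of the corrections is +18.1 kcal/mol; four in five stay between +16.1 kcal/mol and +19.7 kcal/mol; a step of an unknown class can go by this: add 18.1 kcal/mol to its electronic reaction energy, give or take 2.0 kcal/mol. The margin is too narrow for some kinds of joining, though, whose correction is only about 15 kcal/mol. Counting this class alone, 384 steps give a median correction of +20.0 kcal/mol, four in five between +18.5 kcal/mol and +21.5 kcal/mol; the step told here stands inside that range. The reaction energy in free energy of a further step of this class is estimated by its electronic reaction energy plus 20.0 kcal/mol, the margin being 1.5 kcal/mol, as far as that range reaches from the median; it is the correction's spread that the margin measures: how accurate the reaction energy is at this level is another matter. This step by the coarser rule: -97.8 kcal/mol, against -97.3 kcal/mol from the calculation, a gap of 0.5 kcal/mol, inside that rule's margin of 2.0 kcal/mol. By the class's median, -115.9 kcal/mol plus 20.0 kcal/mol, the estimate for this step is -95.9 kcal/mol: a gap of 1.4 kcal/mol to the computed -97.3 kcal/mol, inside the class's margin of 1.5 kcal/mol; of the two the rule by the count of molecules lands nearer.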